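Let us look at which groups sit on the reacting atoms in `O=c1o[cH:1][c:4](C(F)(F)F)[cH:7][cH:9]1.c1ccc([C:8]#[CH:3])nc1>>O=C1O[C@@H:1]2[C:4](C(F)(F)F)=[CH:7][C@H:9]1[CH:3]=[C:8]2c1ccccn1`. In the pyrone ring, C1 carries a hydrogen and the ring oxygen, and its neighbour C4 bears the trifluoromethyl group. At the other end, C9 carries a hydrogen and is bonded to the lactone carbonyl carbon, with C7 between it and C4. On the alkyne, C8 bears the pyridine ring, attached at the carbon next to nitrogen, and C3 is the terminal carbon with its hydrogen. As drawn, from left to right, this step is a Diels-Alder reaction of a 2-pyrone with an alkyne.

Two bonds form as drawn, C9-C3 and C1-C8. The lactone group then spans C1 and C9 in a bridged product. C7-C4 rises to a double bond, while C9-C7 and C4-C1 each drop to a single bond. C3-C8 ends up drawn as a double bond.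

How high should we put the climb? The forecaster argued that the trifluoromethyl group and the lactone carbonyl would make the pyrone a reluctant electron donor. It reasoned that the pyridyl group would leave the alkyne electron-poor as well. The forecaster concluded that neither normal nor inverse electron demand would be strongly favourable, so it expected no strong help from polarization. For the whole step, the forecaster reasoned that two sigma bonds in place of two pi bonds should pay strongly. It thought the lost delocalization of the pyrone and the cost of the bridge should take back part of that, so the step should still run clearly downhill.

Now to the energies: what follows is electronic energy at ωB97M-V/def2-TZVP on geometries from B3LYP-D3(BJ)/def2-SVP in the gas phase wherever nothing else is named, with each barrier counted from the separated molecules. The calculation gives a barrier of 19.6 kcal/mol in electronic energy above the separated molecules at ωB97M-V/def2-TZVP//B3LYP-D3(BJ)/def2-SVP in the gas phase. The blind forecast of 27.0 kcal/mol for the barrier in electronic energy above the separated molecules at ωB97M-V/def2-TZVP//B3LYP-D3(BJ)/def2-SVP in the gas phase came out 7.4 kcal/mol too high.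

We keep the same geometries and change the level. Side by side, the barrier in electronic energy above the separated molecules in the gas phase, always with the saddle point and the minima on both sides as optimised at B3LYP-D3(BJ)/def2-SVP, comes to 14.1 kcal/mol at B3LYP-D3(BJ)/def2-SVP, 20.6 kcal/mol at M06-2X/def2-TZVP, 18.0 kcal/mol at ωB97X-D/def2-SVP, 22.6 kcal/mol at ωB97X-D/def2-TZVP and 19.6 kcal/mol at ωB97M-V/def2-TZVP. Each of these can be set against the level of the geometry. To begin with, going from B3LYP-D3(BJ)/def2-SVP to M06-2X/def2-TZVP//B3LYP-D3(BJ)/def2-SVP, in electronic energy in the gas phase, raises the barrier, counted from the separated molecules, by 6.5 kcal/mol. Next on the board, going from B3LYP-D3(BJ)/def2-SVP to ωB97X-D/def2-SVP//B3LYP-D3(BJ)/def2-SVP, in electronic energy in the gas phase, raises the barrier, counted from the separated molecules, by 3.9 kcal/mol. We add the last one beneath it: going from B3LYP-D3(BJ)/def2-SVP to ωB97X-D/def2-TZVP//B3LYP-D3(BJ)/def2-SVP, in electronic energy in the gas phase, raises the barrier, counted from the separated molecules, by 8.5 kcal/mol.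

Finally we surround the molecules with a continuum. For the first medium, going from the gas phase to a conductor-like polarizable continuum model of acetonitrile at B3LYP-D3(BJ)/def2-SVP, in electronic energy, raises the barrier, counted from the separated molecules, by 2.7 kcal/mol, and going from the gas phase to the SMD (solvation model based on density) continuum model of acetonitrile at B3LYP-D3(BJ)/def2-SVP, in electronic energy, raises the barrier, counted from the separated molecules, by 2.3 kcal/mol. Moving to the second medium, going from the gas phase to a conductor-like polarizable continuum model of toluene at B3LYP-D3(BJ)/def2-SVP, in electronic energy, raises the barrier, counted from the separated molecules, by 1.5 kcal/mol, and going from the gas phase to the SMD (solvation model based on density) continuum model of toluene at B3LYP-D3(BJ)/def2-SVP, in electronic energy, moves the barrier, counted from the separated molecules, by 1.0 kcal/mol, which counts as about the same.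

That leaves where the step leads. We write down a -32.8 kcal/mol reaction energy in electronic energy between the minima at the two ends of the path at B3LYP-D3(BJ)/def2-SVP in the gas phase. We also find a -36.2 kcal/mol reaction energy in electronic energy between the minima at the two ends of the path at ωB97M-V/def2-TZVP//B3LYP-D3(BJ)/def2-SVP in the gas phase. The two sides show a -44.3 kcal/mol reaction energy in electronic energy between the separate, relaxed molecules of the two sides at ωB97M-V/def2-TZVP//B3LYP-D3(BJ)/def2-SVP in the gas phase. On the overall energy of the step, the blind forecast of -20.0 kcal/mol for the reaction energy in electronic energy between the separate, relaxed molecules of the two sides at ωB97M-V/def2-TZVP//B3LYP-D3(BJ)/def2-SVP in the gas phase came out 24.3 kcal/mol too high.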